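`COCC[C:6](C)=[O+:4][BH-:1](C)C`

Reading the drawing: C6 carries a methyl group and a methoxyethyl chain, and B1, bound to O4, carries two methyl groups and H1: `COCC[C:6](C)=[O+:4][BH-:1](C)C>>COCC[C@@H:6](C)[O:4][B:1](C)C`. The step drawn here, read from left to right, is a hydride shift from boron to carbon in the Lewis adduct of a borane and a carbonyl compound. The reactant is the ketone with its carbonyl oxygen O4 bound to the dimethylborane unit, drawn with a formal plus on O4 and a formal minus on B1. C6 has three neighbours there: the methyl carbon, the methylene carbon of the chain, and O4 through the double bond. Two methylene groups stand between C6 and the ether oxygen, and that oxygen ends in its own methyl group. B1 has four neighbours. In the step H1-C6 forms and B1-H1 breaks, and C6-O4 drops to a single bond. The product is neutral, with no formal charge on any atom. Its C6 bears four different groups, the former H1, O4, the methyl group and the chain, and is drawn as a stereocentre with one defined configuration. B1 there has three neighbours: O4 and two methyl carbons. Barriers are heights above the reactant at its lowest located minimum; nothing was optimised in a solvent model: the gas-phase geometries are kept, and the energy in such a model is computed on them as they are; every barrier here is an electronic energy at B3LYP-D3(BJ)/def2-SVP. For this step a barrier of 13.4 kcal/mol in the gas phase stands beside one of 15.0 kcal/mol in a conductor-like polarizable continuum model of acetonitrile, a shift of +1.6 kcal/mol with the change of medium. In the class as counted, 257 steps, the barrier shifts by a median of +2.8 kcal/mol, in eight of ten steps by +2.0 kcal/mol to +3.4 kcal/mol; this step belongs to those counted and lies below that span. With a further step of the class in view, add 2.8 kcal/mol to the value in the gas phase, and the result estimates that step's barrier in the conductor-like model of acetonitrile, plus or minus 0.8 kcal/mol, the farthest that the span runs from its median; the margin is as wide as the shift scatters in the class and says nothing of a model's accuracy. On the present step 13.4 kcal/mol plus 2.8 kcal/mol comes out at 16.2 kcal/mol, and the calculation in the conductor-like model of acetonitrile has 15.0 kcal/mol; the two lie 1.2 kcal/mol apart, outside the margin; with nothing added the gap would be 1.6 kcal/mol.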